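`[H]/[C-:9]=C(\N)[N+:8]([C:1](=C)C)=[CH2:6]`

C1-C9 forms and C1-N8 breaks in the reaction as drawn: `[H]/[C-:9]=C(\N)[N+:8]([C:1](=C)C)=[CH2:6]>>C=[C:1](C)/[CH:9]=C(/N)[N:8]=[CH2:6]`. A class here gathers steps in which the same bonds change; in this step a carbon-carbon bond forms and a carbon-nitrogen bond breaks; its fellow members are steps that start from one molecule, from a public data set, recomputed here. The sorting looks at the changing bonds and at which of them share an atom, at nothing beyond in the molecule; the members hold up to 10 non-hydrogen atoms.

What is the starting molecule? It is one neutral molecule with two formal charges on it. C9 bears the negative charge and one hydrogen, and a double bond joins it to an unlabelled carbon. That carbon carries an amino group and is bonded to N8. N8 bears the positive charge and has three neighbours: the unlabelled carbon, C1 by a single bond, and the methylene carbon C6 by a double bond. C1 is an alkene carbon, with a methyl group and a double bond to a terminal methylene.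

Where does C1 go? It parts from N8 and attaches to C9, with its methyl group and its methylene: C1-N8 breaks and C1-C9 forms.

What does the product hold? The new bond is C1-C9, and it links the alkene carbon directly to the former charged carbon. C9 now bears C1 and its hydrogen and has no formal charge. N8 has two neighbours and no formal charge.

Electronic energies in the gas phase, barriers from the minimum at the reactant end of the path; both levels on geometries from B3LYP-D3(BJ)/def2-SVP. From B3LYP/def2-SVP to B3LYP-D3(BJ)/def2-SVP this step's barrier goes from 12.9 kcal/mol to 13.3 kcal/mol: by +0.4 kcal/mol. For that change the class's median is +0.3 kcal/mol over 155 steps computed alike; eight of ten lie between -0.3 kcal/mol and +0.8 kcal/mol; this step lies inside that span. The class's median move is small, +0.3 kcal/mol, so it is the allowance that counts; for a next step computed alike expect the barrier at B3LYP-D3(BJ)/def2-SVP within 0.6 kcal/mol of its barrier at B3LYP/def2-SVP plus the class's median: it held in eight of ten or more of these steps. 0.4 kcal/mol is this step's miss with nothing added, 0.1 kcal/mol its miss with the median added (12.9 kcal/mol gives 13.2 kcal/mol, against 13.3 kcal/mol at B3LYP-D3(BJ)/def2-SVP); the second is within the allowance. The 155 steps counted include this step.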